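`CC(=O)O[C:3](C)(C)[C:7](=O)[N:2]=[N+:1]=[N-:4]`

Which groups sit at the reacting atoms? C7 is the carbonyl carbon of an acyl azide, and the azide chain on it runs N2, N1, N4, with a formal positive charge on N1 and a formal negative charge on N4. C3, the neighbour of C7, carries two methyl groups and the oxygen of an acetate group. The step as drawn is `CC(=O)O[C:3](C)(C)[C:7](=O)[N:2]=[N+:1]=[N-:4]>>CC(=O)O[C:3](C)(C)[N:2]=[C:7]=O.[N:1]#[N:4]`.

As drawn, from left to right, this step is a Curtius rearrangement.

What stands on each side? The left side holds one molecule, the acyl azide `CC(=O)O[C:3](C)(C)[C:7](=O)[N:2]=[N+:1]=[N-:4]`. The right side holds two: the isocyanate `CC(=O)OC(C)(C)N=C=O` and molecular nitrogen, `[N:1]#[N:4]`, built from N1 and N4. Neither product carries a formal charge.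

Which bonds are new, and which are gone? C3-N2 is the new bond. C3-C7 breaks. N2-N1 breaks as well. C7-N2 rises to a double bond, and N1-N4 rises to a triple bond.

Which neighbours do the reacting atoms have on the right? N2 is bonded to C3 and C7. C7 has N2 and its oxygen as its two neighbours, and C3, the carbon with the acetate oxygen, is now bonded to nitrogen.

The energies are electronic, in the gas phase; each reaction energy is taken between the separate, relaxed molecules of the two sides; the geometries come from B3LYP-D3(BJ)/def2-SVP and stay the same at both levels.

This step's reaction energy is -46.8 kcal/mol at B3LYP-D3(BJ)/def2-SVP and -52.0 kcal/mol at B3LYP-D3(BJ)/def2-TZVP; the shift is -5.2 kcal/mol.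

For this class (224 counted steps), the same change of level shifts the reaction energy by -4.8 kcal/mol in the median, by -5.4 kcal/mol to -4.5 kcal/mol in eight of ten; this step is among those counted and lies inside that span.

With a further step of this class in hand, the class's rule gives that step's reaction energy at B3LYP-D3(BJ)/def2-TZVP as the one at B3LYP-D3(BJ)/def2-SVP less 4.8 kcal/mol, with a margin of 0.6 kcal/mol (how far that span reaches from its median); such a margin covers the move from one level to the other and says nothing of the error left at the second.

Applied to this step, the rule turns -46.8 kcal/mol into -51.6 kcal/mol (less 4.8 kcal/mol); the value computed at B3LYP-D3(BJ)/def2-TZVP is -52.0 kcal/mol; the difference, 0.4 kcal/mol, is inside the margin.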